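`Cc1ccc([N:1]=[N+:8]=[N-:7])cc1.C[C:3]#[C:9]Br>>Cc1ccc(-[n:1]2[n:8][n:7][c:3](C)[c:9]2Br)cc1`

`CC(C)(C)[N:1]=[N+:8]=[N-:7].C[C:3]#[C:9]Br>>CC(C)(C)[n:1]1[n:8][n:7][c:3](C)[c:9]1Br`

One class holds both reactions shown: taken from left to right as drawn, either one is a 1,3-dipolar cycloaddition of an azide to an alkyne.

The 4-methylphenyl member and the tert-butyl member share one partner on the left-hand side: the alkyne with a methyl group on C3 and a bromine on C9. Beside it, each member has an azide, a chain N1, N8, N7 with a positive formal charge on N8 and a negative one on N7. The right-hand side of each member is a single molecule, a five-membered ring running N1, N8, N7, C3, C9 and back to N1, with both formal charges gone. Two bonds form, the same two in both members: N1-C9 and N7-C3. N1-C9 joins the substituted end of the azide to the carbon bearing bromine, and N7-C3 joins the terminal nitrogen to the carbon bearing methyl. C9-C3 is a triple bond on the left-hand side and a ring bond on the right-hand side. N1-N8 and N8-N7 are drawn as double bonds on the left-hand side and are ring bonds on the right-hand side. The one group that is changed is the substituent on N1: 4-methylphenyl, joined through a ring carbon, in one member, and tert-butyl, joined through its central carbon, in the other. On both sides of each reaction that group sits directly on N1, an atom whose bonds change.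

The same structures, those optimised in the gas phase, are used in both media; what is compared throughout is the electronic reaction energy at B3LYP-D3(BJ)/def2-SVP; one definition serves both members: right-hand side less left-hand side, taken between the separate, relaxed molecules of the two sides; a difference of 1.0 kcal/mol or less is too close to call; above that, the lower reaction energy is the more negative or less positive one.

In the gas phase the 4-methylphenyl member shows a reaction energy of -71.1 kcal/mol, the tert-butyl member one of -73.3 kcal/mol; the tert-butyl member's reaction energy is the lower of the two, by 2.2 kcal/mol.

In a conductor-like polarizable continuum model of toluene the reaction energy of the 4-methylphenyl member is -71.6 kcal/mol and that of the tert-butyl member -73.5 kcal/mol; the tert-butyl member's reaction energy is the lower of the two, by 1.9 kcal/mol.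

Run the tert-butyl member's reaction forwards and the 4-methylphenyl member's backwards, on paper: the energy of that exchange is the tert-butyl member's reaction energy less the 4-methylphenyl member's.

Putting the conductor-like model of toluene in place of the gas phase shifts the 4-methylphenyl member's reaction energy by -0.5 kcal/mol and the tert-butyl member's by -0.2 kcal/mol; the difference was -2.2 kcal/mol and becomes -1.9 kcal/mol: a change of 0.3 kcal/mol.

From 327 reactions of this class 420 pairs were formed and counted: signs aside, the median is 0.6 kcal/mol for a reaction energy's shift and 0.2 kcal/mol for a difference's change, and 0.6 kcal/mol bounds the change in eight pairs out of ten; for the 264 pairs that can be ranked in the gas phase, the ranking in the conductor-like model of toluene is the same in 237, reversed in none and too close to call in 27; this pair is part of that count.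

For a pair of the class that was not counted, take the difference in the conductor-like model of toluene to be its value in the gas phase: within 0.6 kcal/mol of that value eight times out of ten; of the 264 ranked pairs the ranking survives in 237; the 0.2 kcal/mol of a difference compares with 0.6 kcal/mol for a reaction energy on its own: at least double; whether the continuum model is right in itself, these counts do not say.

This pair's own difference changes by 0.3 kcal/mol between the two settings, within the rule's 0.6 kcal/mol; in the gas phase as in the conductor-like model of toluene, the lower reaction energy belongs to the tert-butyl member.

How often such an estimate holds was counted on some computed cases of the class; for further cases it may hold less often.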